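A: Start with the ring as drawn, `C[C:6]1=[CH:9][CH2:1][O:4][S@@:5](=O)[CH2:3]1`. It has six members. C6 carries a methyl group and is doubly bonded to C9. C1 is a methylene group bound to O4, and C3 is a methylene group bound to S5. S5 bears one further oxygen outside the ring.

B: Which bonds must go to reach `C=CC(=C)C` and `O=S=O`?

A: C3-S5 breaks and C1-O4 breaks. C3-C6 rises to a double bond, and so does C9-C1. C6-C9 drops to a single bond. The reacting atoms form a ring of six at the transition state, in the exo shape.

B: What would one say about the height without a computer?

A: The forecaster reasoned that both breaking bonds are weak. It reasoned that the fragments set free are a conjugated diene and a very stable small molecule. The methyl group on C6 was expected to help the developing diene a little. The forecaster judged the six-centre arrangement to be at ease, so the climb should stay below that of an all-carbon ring opening of this kind.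

B: And the energy balance?

A: The forecaster argued that two sigma bonds are traded for one new pi bond and a strengthened sulfur-oxygen bond. The separated products should therefore lie somewhat above the ring in electronic energy.

B: State the convention, then.

A: Here energies are given in electronic energy at ωB97M-V/def2-TZVP//B3LYP-D3(BJ)/def2-SVP in the gas phase, unless something else is named, and a barrier is counted from the reactant at its lowest located minimum. For this saddle point the calculation gives a barrier of 26.3 kcal/mol in electronic energy above the reactant at its lowest located minimum at ωB97M-V/def2-TZVP//B3LYP-D3(BJ)/def2-SVP in the gas phase.

B: On the height, the blind forecast of 20.0 kcal/mol for the barrier in electronic energy above the reactant at its lowest located minimum at ωB97M-V/def2-TZVP//B3LYP-D3(BJ)/def2-SVP in the gas phase was 6.3 kcal/mol too low. What of another starting point?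

A: Following the path back from the saddle point, one finds a barrier of 26.3 kcal/mol in electronic energy above the minimum at the reactant end of the path at ωB97M-V/def2-TZVP//B3LYP-D3(BJ)/def2-SVP in the gas phase.

B: And the balance between the two sides?

A: The blind forecast of 9.0 kcal/mol for the reaction energy in electronic energy between the separate, relaxed molecules of the two sides at ωB97M-V/def2-TZVP//B3LYP-D3(BJ)/def2-SVP in the gas phase was 0.5 kcal/mol too low, which counts as a hit.

B: Keep the geometries and change the level.

A: Side by side, the barrier in electronic energy above the reactant at its lowest located minimum in the gas phase, always with the saddle point and the minima on both sides as optimised at B3LYP-D3(BJ)/def2-SVP, comes to 21.6 kcal/mol at B3LYP-D3(BJ)/def2-SVP, 16.7 kcal/mol at B3LYP-D3(BJ)/def2-TZVP, 27.4 kcal/mol at PBE0-D3(BJ)/def2-SVP, 23.1 kcal/mol at PBE0-D3(BJ)/def2-TZVP and 26.3 kcal/mol at ωB97M-V/def2-TZVP.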